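I start with the bonds that have to be made and broken in `C[CH2:1][OH:5].N#Cc1cccc([CH:8]=[O:3])c1>>C[CH:1]=[O:5].N#Cc1cccc([CH2:8][OH:3])c1`. H1-C1 breaks. O5-H5 breaks. H1-C8 forms. H5-O3 forms. C1-O5 rises to a double bond, and C8-O3 drops to a single bond. I read this as two hydrogens moving across: H1 goes from carbon C1 to carbon C8, and H5 goes from oxygen O5 to oxygen O3. C1 and O5 belong to the alcohol, C8 and O3 to the carbonyl group on the ring. The cyano group on that ring keeps its bonds as drawn.

The step drawn here, read from left to right, is an uncatalysed transfer of two hydrogens from an alcohol to a carbonyl group.

Four questions stand open now. How high is the saddle point? From which starting point do I count it? How does the number move when I change the level on the same structures? And where does the step end? I commit to one convention before I touch an energy.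

What follows is electronic energy at ωB97M-V/def2-TZVP on geometries from B3LYP-D3(BJ)/def2-SVP in the gas phase, with each barrier counted from the separated molecules, wherever nothing else is named. I take the height of the saddle point as a barrier of 28.1 kcal/mol at ωB97M-V/def2-TZVP//B3LYP-D3(BJ)/def2-SVP in the gas phase, in electronic energy, above the separated molecules.

That is one zero. The two partners also form a complex, and the path begins at that minimum. It is a starting point of its own. The same saddle point now stands at a barrier of 35.0 kcal/mol at ωB97M-V/def2-TZVP//B3LYP-D3(BJ)/def2-SVP in the gas phase, in electronic energy, above the complex of the two partners.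

How far apart do the two zeros lie at the level of the geometries? Counted from the complex of the two partners the barrier in electronic energy at B3LYP-D3(BJ)/def2-SVP in the gas phase is 11.6 kcal/mol higher than counted from the separated molecules. One caution: in a basis of this size each partner borrows the other's basis functions once the two are close, which lowers the complex and the transition state by a few kcal/mol against the separated molecules (basis-set superposition).

I put that gap aside. I hold the structures fixed and change the level alone. What does each one give? Level after level on the same structures (the saddle point and the minima on both sides, from B3LYP-D3(BJ)/def2-SVP), the barrier in electronic energy above the separated molecules in the gas phase reads 19.9 kcal/mol at B3LYP-D3(BJ)/def2-SVP, 28.8 kcal/mol at B3LYP/6-31G(d), 20.8 kcal/mol at PBE0-D3(BJ)/def2-TZVP, 27.3 kcal/mol at ωB97X-D/6-311+G(d,p) and 28.1 kcal/mol at ωB97M-V/def2-TZVP.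

Now I take the shifts one by one, each against the level of the geometries. To begin, set against B3LYP-D3(BJ)/def2-SVP, B3LYP/6-31G(d)//B3LYP-D3(BJ)/def2-SVP raises the barrier, counted from the separated molecules, by 8.9 kcal/mol; both barriers are in electronic energy in the gas phase. Next in line, set against B3LYP-D3(BJ)/def2-SVP, PBE0-D3(BJ)/def2-TZVP//B3LYP-D3(BJ)/def2-SVP moves the barrier, counted from the separated molecules, by 0.9 kcal/mol: the two values count as about the same; both barriers are in electronic energy in the gas phase. Last in line, set against B3LYP-D3(BJ)/def2-SVP, ωB97X-D/6-311+G(d,p)//B3LYP-D3(BJ)/def2-SVP raises the barrier, counted from the separated molecules, by 7.4 kcal/mol; both barriers are in electronic energy in the gas phase.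

The barrier is done, and I turn to the other end of the path. Where does the step lead? Two minima bound it, one on each side of the saddle point.

The step ends with a reaction energy of 0.8 kcal/mol at B3LYP-D3(BJ)/def2-SVP in the gas phase, in electronic energy, between the minima at the two ends of the path. The path closes with a reaction energy of -1.5 kcal/mol at ωB97M-V/def2-TZVP//B3LYP-D3(BJ)/def2-SVP in the gas phase, in electronic energy, between the minima at the two ends of the path.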